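The question: for the step below, how high is the barrier, how long are the two changing bonds at the transition state, and where along the path does that transition state stand?

The forecaster could see the structures, the bonds that change, the level and the medium; it could see no number of the calculation. The step as drawn is `COc1cccc(S[C:4]([O:8][CH2:9][CH:3]=[CH2:6])=[S:1])c1>>COc1cccc(S[C:4](=[O:8])[S:1][CH2:6][CH:3]=[CH2:9])c1`. The step drawn here, read from left to right, is a concerted [3,3] rearrangement of an O-allylic thiono compound to the S-allylic thiolo compound.

In the reactant, S1 is the thiocarbonyl sulfur on C4, O8 joins C4 to the allylic carbon C9, and C6 is the terminal carbon of the alkene. C4 also bears the aryl sulfur. S1-C6 forms and O8-C9 breaks. C4-O8 rises to a double bond and S1-C4 drops to a single bond. C9-C3 rises to a double bond and C3-C6 drops to a single bond. Six atoms, S1, C4, O8, C9, C3 and C6, form the ring of the reacting atoms.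

The forecaster reasoned that the aryl sulfur would ease a positive charge building on C4 during the loss of O8, a mistaken premise, since O8 leaves C9 and stays bonded to C4. It reasoned that the polarizable S1 should be a good nucleophile toward the terminal alkene carbon. The forecaster expected these two effects to lower the barrier. It assumed that such rearrangements should run on gentle heating and that the barrier should be one to match. The breaking O8-C9 should be stretched past its resting length but should stop short of being severed. The forecaster expected S1-C6 to stay long at the transition state, which it judged normal where sulfur takes part. Both bonds were expected to be partly advanced. The forecaster argued that the energy released should pull the structure toward the reactant and, mistakenly, that the long sulfur distance should pull it forward, though a long forming bond points to an earlier structure, not a later one. It concluded that the transition state would be central.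

Now the calculation. The ring of the reacting atoms at the transition state is a chair. The new bond in the optimised product has an S1-C6 distance of 1.85 Å at the product end of the path, and the saddle point has an S1-C6 distance of 2.68 Å at the transition state. The forecast of 2.55 Å for S1-C6 came out 0.13 Å too short, which counts as a hit.

The bond that breaks starts from an O8-C9 distance of 1.45 Å at the reactant end of the path and shows an O8-C9 distance of 1.91 Å at the transition state. The forecast of 2.05 Å for O8-C9 came out 0.14 Å too long, which counts as a hit.

Next come the energies. Barriers are counted from the reactant at its lowest located minimum; unless something else is named they are given in electronic energy, in the gas phase, at ωB97X-D/def2-TZVP//B3LYP-D3(BJ)/def2-SVP. The step as a whole comes with a -13.3 kcal/mol reaction energy in electronic energy between the separate, relaxed molecules of the two sides at ωB97X-D/def2-TZVP//B3LYP-D3(BJ)/def2-SVP in the gas phase. The climb to the saddle point is a barrier in electronic energy above the reactant at its lowest located minimum at ωB97X-D/def2-TZVP//B3LYP-D3(BJ)/def2-SVP in the gas phase that comes to 31.5 kcal/mol. The blind forecast of 25.0 kcal/mol for the barrier in electronic energy above the reactant at its lowest located minimum at ωB97X-D/def2-TZVP//B3LYP-D3(BJ)/def2-SVP in the gas phase came out 6.5 kcal/mol too low.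

That leaves the position of the transition state on the path. Bond orders are Wiberg bond orders in the IAO basis and charges are IAO charges, at B3LYP-D3(BJ)/def2-SVP. The two bonds of the drawing stand at an S1-C6 bond order of 0.26 at the transition state and an O8-C9 bond order of 0.42. Around the ring, the saddle point also has a C4-O8 bond order of 1.42 and an S1-C4 bond order of 1.42. The allyl unit shows a C9-C3 bond order of 1.34 and a C3-C6 bond order of 1.61. Along the path the bonds change in one stage, and along the path S1-C6 lags behind O8-C9. The pair of changes has a synchronicity of 0.66 at the transition state. S1-C6 has made 26% of its change in bond order at the transition state, and O8-C9 has made 53% of its change in bond order. On average the two forming and breaking bonds stand at 39% of their change in bond order. The blind forecast that the transition state would be central does not hold: the transition state is early.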